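`Fc1ccc([C:7]#[N+:2][CH2-:6])cc1.FC(F)(F)OC[C:1]#[CH:8]>>Fc1ccc([C:7]2=[N:2][CH2:6][C:1](COC(F)(F)F)=[CH:8]2)cc1`

`Fc1ccc([C:7]#[N+:2][CH2-:6])cc1.FC(F)C[C:1]#[CH:8]>>Fc1ccc([C:7]2=[N:2][CH2:6][C:1](CC(F)F)=[CH:8]2)cc1`

The two reactions shown share their class: either one, taken from left to right as drawn, is a 1,3-dipolar cycloaddition of a nitrile ylide to an alkyne.

Both the trifluoromethoxy member and the difluoromethyl member start from the same nitrile ylide: a fluorophenyl ring on C7, C7 triply bonded to N2, and N2 carrying the methylene end C6. Its partner on the left-hand side is, in each member, a terminal alkyne, with the end carbon C8 triply bonded to C1 and a side chain on C1. The right-hand side of each reaction is one molecule, built on a five-membered ring with one nitrogen in it. Reading round that ring gives C7, N2, C6, C1, C8 and back to C7. Two bonds stand on the right that the left-hand side lacks: C7-C8 forms between the aryl-bearing carbon of the ylide and the end carbon of the alkyne, and C6-C1 forms between the methylene end and the inner carbon of the alkyne. No bond is lost outright. The triple bonds are gone: C8-C1 is a double bond on the right, and the carbon-nitrogen triple bond of the ylide is a double bond there too.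

The one group that is changed hangs on the side chain. In the trifluoromethoxy member the methylene on C1 carries a trifluoromethoxy group, joined through its oxygen; in the difluoromethyl member that methylene carries a difluoromethyl group, joined through its carbon. On the left-hand side the methylene stands on the alkyne carbon C1, so the group sits one carbon away from C1. On the right-hand side the methylene stands on the ring carbon C1, and the group keeps that place.

Two reaction energies within 1.0 kcal/mol of each other are too close to call; otherwise the more negative one is named as the lower; the reaction energies compared are electronic ones, from the single level B3LYP-D3(BJ)/def2-SVP; in the solvent model no structure is relaxed again: reactants and products stand as optimised in the gas phase; a reaction energy is, for both members, the difference between the separate, relaxed molecules of the two sides, left-hand side subtracted from right-hand side.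

In the gas phase the reaction energy of the trifluoromethoxy member is -96.5 kcal/mol and that of the difluoromethyl member -94.9 kcal/mol; the trifluoromethoxy member's reaction energy is the lower of the two, by 1.6 kcal/mol.

The trifluoromethoxy member has a reaction energy of -95.7 kcal/mol in a conductor-like polarizable continuum model of acetonitrile, the difluoromethyl member one of -94.1 kcal/mol; the two differ by 1.6 kcal/mol, with the trifluoromethoxy member the lower.

Subtracting the trifluoromethoxy member's reaction energy from the difluoromethyl member's gives the energy of a formal exchange: the difluoromethyl member's reaction forwards, the trifluoromethoxy member's backwards.

Putting the conductor-like model of acetonitrile in place of the gas phase shifts the trifluoromethoxy member's reaction energy by +0.8 kcal/mol and the difluoromethyl member's by +0.8 kcal/mol: the difference stays at +1.6 kcal/mol, the same to the tenth.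

Within the class (175 counted pairs from 187 reactions), one reaction energy shifts by 1.0 kcal/mol and a pair's difference by 0.3 kcal/mol (median sizes); in eight pairs out of ten the difference changes by 0.6 kcal/mol at most; ranking is possible in the gas phase for 99 pairs: in the conductor-like model of acetonitrile the ranking comes out the same in 87, opposite in none, too close to call in 12; that count includes this pair.

For one more pair from the class, no correction is applied: the difference in the gas phase is taken over in the conductor-like model of acetonitrile, and eight times out of ten that misses by 0.6 kcal/mol or less; in 87 of the 99 ranked pairs the lower member stays the same; single reaction energies are shifted at least twice as much, 1.0 kcal/mol against 0.3 kcal/mol in the median; whether the continuum model is right in itself, these counts do not say.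

The rule holds exactly here: the difference is the same to the tenth at both settings; the trifluoromethoxy member stays the lower member, in the gas phase and in the conductor-like model of acetonitrile.

How often such an estimate holds was counted on some computed cases of the class; for further cases it may hold less often.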